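Start with what sits on the reacting atoms in the drawing: `C/[N:4]=[C:9](\C)[O:3][C:1](=O)c1ccco1>>C[N:4]([C:9](C)=[O:3])[C:1](=O)c1ccco1`. The step drawn here, read from left to right, is a Mumm rearrangement.

The molecule on the left has one ring, the furan. C9 carries three groups: a methyl group, O3 by a single bond and N4 by a double bond. N4 carries a methyl group of its own and has no hydrogen. O3 is the bridge between C9 and C1, with a single bond to each. C1 is a carbonyl carbon: it has its own doubly bonded oxygen, and its third neighbour is the furan carbon next to the ring oxygen. The furan ring has five atoms, one of them oxygen, and none of its bonds changes. N4 and C1 have no bond between them on the left. They stand at the two ends of a chain of four atoms: N4, C9, O3, C1.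

The changes all lie along that chain. The bond N4-C1 forms and the bond O3-C1 breaks. C9-O3 rises to a double bond, and C9-N4 drops to a single bond. One molecule goes in and one comes out, with the same formula and nothing added or lost.

The product is an imide. N4 now bears three carbon groups: its methyl group, C9 and C1. O3 is now the carbonyl oxygen on C9, and C9 keeps its methyl group.

Gas phase, electronic energies, barriers from the reactant at its lowest located minimum; the geometries come from B3LYP-D3(BJ)/def2-SVP. +0.9 kcal/mol: by so much this step's barrier moves from B3LYP-D3(BJ)/def2-SVP, 19.4 kcal/mol, to ωB97M-V/def2-TZVP, 20.3 kcal/mol. Of its class 96 steps are computed alike: for them that move has a median of +1.9 kcal/mol, and eight of ten lie between +0.8 kcal/mol and +2.7 kcal/mol: this step lies inside that span. Add the class's median to a barrier at B3LYP-D3(BJ)/def2-SVP: in eight of ten or more of these steps the sum lay within 1.1 kcal/mol of the barrier at ωB97M-V/def2-TZVP; on a next step of the class allow for as much. For this step the sum is 21.3 kcal/mol and the barrier at ωB97M-V/def2-TZVP 20.3 kcal/mol: 1.0 kcal/mol apart, within the allowance; without the median added the miss is 0.9 kcal/mol; this step is one of the 96 steps counted.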